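`C[CH:3]=[N+:4]=[N-:9].C/[CH:2]=[CH:5]/C=O>>C[C@@H:3]1[N:4]=[N:9][C@H:5](C=O)[C@H:2]1C` shows the bonds that change. A diazo compound with a methyl group on its carbon meets an enal whose alkene is trans, with a methyl group at one end and the formyl group at the other. Two bonds form, C3-C2 and N9-C5, and a ring of five atoms with a nitrogen-nitrogen double bond closes. In the naming used below, partner A is `C[CH:3]=[N+:4]=[N-:9]`, which bears C3, N4 and N9, and partner B is `C/[CH:2]=[CH:5]/C=O`, which bears C2 and C5. For the diazo group and the alkene alike, at the reactant end of the path the two partners lie side by side in one complex.

In e, and in the order reactant end of the path, transition state, product end, the labelled atoms bear these IAO charges, at B3LYP-D3(BJ)/def2-SVP: C3 -0.23, -0.11, -0.03; N4 0.22, 0.15, -0.10; N9 -0.16, -0.07, -0.12; C2 -0.05, -0.08, -0.13; C5 -0.21, -0.26, -0.09. C3 is the diazo carbon, which carries the methyl group and a hydrogen and is joined to N4; in the calculation, on the way to the transition state C3 has become more positive by 0.12 e: the largest such shift among the labelled atoms. Of the whole shift in charge on the labelled atoms the larger part lies after the transition state.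

Bond by bond, the Wiberg order (IAO basis, at B3LYP-D3(BJ)/def2-SVP) at the reactant end of the path, the transition state, the product end: C3-C2 0.02, 0.40, 0.97; N9-C5 0.01, 0.19, 0.95; C3-N4 1.46, 1.25, 0.97; C2-C5 1.80, 1.47, 0.98; N4-N9 2.32, 2.35, 1.97. C3-C2 joins the diazo carbon to the methyl-bearing end of the alkene, and N9-C5 joins the terminal nitrogen to the alkene carbon next to the formyl group; at the transition state C3-C2, which forms, has gone through 40% of its change in bond order, the most among the bonds that form or break, and N9-C5, which forms, through 19%, the least. The three-atom diazo unit and the alkene both have to change shape on the way to the ring of five reacting atoms, and to reach its shape at the transition state partner A needs 13.8 kcal/mol of electronic energy and partner B 10.1 kcal/mol at B3LYP-D3(BJ)/def2-SVP in the gas phase: the larger part of the distortion is partner A's. Against this cost of bending the diazo unit and the alkene stands an electronic interaction energy of -20.1 kcal/mol between the two distorted partners at the transition state at B3LYP-D3(BJ)/def2-SVP in the gas phase. At the diazo carbon, where C3-C2 and C3-N4 meet, the bookkeeping is as follows: added up over the changing bonds that end at one atom, the Wiberg orders at the reactant end of the path, at the transition state and at the product end come to: C3 (C3-C2 and C3-N4): 1.48, 1.65, 1.94, at the transition state neither lowest nor highest by as much as 0.10. For the closure of the ring through C3-C2 and N9-C5 the computed path has a barrier of 7.9 kcal/mol in electronic energy above the separated molecules at ωB97M-V/def2-TZVP//B3LYP-D3(BJ)/def2-SVP in the gas phase.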